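`CCO[C@]1(C)C[C@H:2]2[CH:1]=[N:3][C@@H:4]1[N:9]=[N:7]2`

Two bonds have to go here: C2-N7 and N9-C4 break, and no new bond forms. The other changes sit on bonds already present, all in the same step: C2-C1 rises to a double bond, C4-N3 rises to a double bond, N3-C1 drops to a single bond, and N7-N9 rises to a triple bond in the departing dinitrogen. Note to self, the whole thing in one line: `CCO[C@]1(C)C[C@H:2]2[CH:1]=[N:3][C@@H:4]1[N:9]=[N:7]2>>CCO[C@]1(C)C[CH:2]=[CH:1][N:3]=[CH:4]1.[N:7]#[N:9]`.

The reactant is `CCO[C@]1(C)C[C@H]2C=N[C@@H]1N=N2`, a bicycle. Two bridgehead carbons, each with one hydrogen, are joined by three bridges of two atoms each, so every ring in it is six-membered. With labels it reads `CCO[C@]1(C)C[C@H:2]2[CH:1]=[N:3][C@@H:4]1[N:9]=[N:7]2`. The bridgeheads are C2 and C4. One bridge is the pair of doubly bonded nitrogens, N7 on C2 and N9 on C4. The second bridge is C1 and N3, a carbon-nitrogen double bond, with C1 on C2 and N3 on C4; C1 carries one hydrogen. The third bridge is all carbon: a methylene group on C2, and on C4 a quaternary carbon that bears an ethoxy group and a methyl group. So neither of those two groups sits on a reacting atom; both sit on the neighbour of C4.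

The products are `CCO[C@@]1(C)[CH:4]=[N:3][CH:1]=[CH:2]C1` and `N#N`. With the two nitrogens gone, the remaining bridges and the bridgeheads make a single six-membered ring with one nitrogen in it. Going round: quaternary carbon, methylene, C2, C1, N3, C4, and back to the quaternary carbon. The ethoxy and methyl groups stay where they were, on the quaternary carbon, whose neighbours are still C4 and the methylene group. C4 keeps its hydrogen, as does C2. The drawn stereocentres at C2 and C4 are gone, and the quaternary carbon is the one left.

As drawn, this reaction is a retro-Diels-Alder loss of dinitrogen from the bicyclic adduct of an azine and an alkene; a card of that class is counted over 40 such reactions that we have computed ourselves, each with a path that joins its two ends; all of them start from the adduct of a 1,2,4-triazine and a 1,1-disubstituted alkene. Energies are electronic energies at ωB97M-V/def2-TZVP//B3LYP-D3(BJ)/def2-SVP in the gas phase; a barrier counts from the minimum at the reactant end of the path. The card's median barrier is 10.2 kcal/mol, and eight of ten of its barriers lie between 9.3 kcal/mol and 11.2 kcal/mol. Tried on its own members, each left out in turn, the median of the others misses the calculated barrier by 0.7 kcal/mol on the mean; 100% of these estimates lie within two kcal/mol. The card's estimate for this reaction, made without it, comes to 10.2 kcal/mol. Calculated, the barrier is 10.8 kcal/mol. Among the card's barriers this one lies inside the span that holds eight of ten. The estimate came out 0.6 kcal/mol too low, a miss about as large as the card's mean error of 0.7 kcal/mol. At the saddle point, C2-N7: between 1.80 Å and 1.87 Å in eight of ten of the card's reactions, 1.82 Å by the card's estimate, 1.87 Å in the calculation; N9-C4: between 1.77 Å and 1.84 Å in eight of ten of the card's reactions, 1.82 Å by the card's estimate, 1.77 Å in the calculation. Judged by how far the bond changes have come, the transition state is early.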